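Which bonds have to be made and broken here? Read them off the drawing: `CC[NH+:8](CC)[BH3-:3].C[N:4]=[CH2:1]>>CC[N:8](CC)[BH2:3].C[NH:4][CH3:1]`. The step drawn here, read from left to right, is a transfer of two hydrogens from an amine borane to an imine. Two bonds break, H8-N8 and B3-H3, and two form, H8-N4 and H3-C1. Where does each hydrogen start? On the left you have the amine borane: N8 carries two ethyl groups, H8 and B3, with a formal plus charge, and B3 carries three hydrogens, H3 among them, with a formal minus charge. And the partner? It is the imine: N4 bears a methyl group and is doubly bonded to C1, a methylene end. What is new on the right? N4 now bears the former H8, C1 bears the former H3 as its third hydrogen, C1-N4 drops to a single bond, and the formal charges on N8 and B3 are gone. On geometries from B3LYP-D3(BJ)/def2-SVP throughout: electronic energies in the gas phase, with barriers from the separated molecules. From B3LYP-D3(BJ)/def2-SVP to B3LYP-D3(BJ)/def2-TZVP this step's barrier goes from 6.0 kcal/mol to 10.9 kcal/mol: by +4.9 kcal/mol. In its class 122 steps are computed alike, median move +4.6 kcal/mol; eight of ten are found in the span from +4.1 kcal/mol to +5.8 kcal/mol: this step lies inside that span. The barrier at B3LYP-D3(BJ)/def2-TZVP of a next step computed alike is estimated by its barrier at B3LYP-D3(BJ)/def2-SVP with the class's median added, give or take 1.2 kcal/mol: in eight of ten cases or more a counted step stayed within the allowance. By themselves this step's two barriers differ by 4.9 kcal/mol; once the median is added the distance is 0.3 kcal/mol (the sum: 10.6 kcal/mol): within the allowance. This step is one of the 122 steps counted.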